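`Cl[c:1]1o[cH:8][cH:6][cH:4]1.N#Cc1cccc([CH:2]=[O:5])c1`

The single change between the two reactions is the group on C2: a 3-cyanophenyl group in the aldehyde `N#Cc1cccc(C=O)c1`, a 2-chlorophenyl group in the aldehyde `O=Cc1ccccc1Cl`. The partner is the same in both, the chlorofuran `Clc1ccco1`. The reaction is drawn as `Cl[c:1]1o[cH:8][cH:6][cH:4]1.N#Cc1cccc([CH:2]=[O:5])c1>>N#Cc1cccc([C@@H:2]2[C@@:1]3(Cl)O[C@H:8]([CH:6]=[CH:4]3)[O:5]2)c1` for the 3-cyanophenyl member and as `Cl[c:1]1o[cH:8][cH:6][cH:4]1.Clc1ccccc1[CH:2]=[O:5]>>Clc1ccccc1[C@H:2]1[C@:1]2(Cl)O[C@@H:8]([CH:6]=[CH:4]2)[O:5]1` for the 2-chlorophenyl member. The furan ring reacts through C1, which bears the chlorine, and C8; these are the two carbons joined to the ring oxygen. The aldehyde reacts through its carbon C2 and its oxygen O5. Two bonds form, C1-C2 and C8-O5. In the product C2-O5 has dropped to a single bond, C1-C4 and C6-C8 have dropped to single bonds, and C4-C6 has risen to a double bond. The varied group thus sits directly on an atom that gains a bond.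

What does exchanging this group do to the barrier? What does it do to the new bond at C2, and to the other new bond? Where does each reaction end?

The level is ωB97M-V/def2-TZVP//B3LYP-D3(BJ)/def2-SVP in the gas phase, the energies are given in electronic energy and a barrier is counted from the separated molecules, unless something else is named. For the exchange of the aryl group, going from the 2-chlorophenyl member to the 3-cyanophenyl member lowers the barrier in electronic energy above the separated molecules at ωB97M-V/def2-TZVP//B3LYP-D3(BJ)/def2-SVP in the gas phase by 1.5 kcal/mol, from 23.6 kcal/mol to 22.1 kcal/mol.

At each transition state the reacting atoms form a ring of six atoms, and the shape is endo. The varied group stands on C2. The bond to look at now is C1-C2. What length does it have at each saddle point? C1-C2 at the transition state of the 2-chlorophenyl member, 1.97 Å, is longer than that bond at the transition state of the 3-cyanophenyl member, 1.93 Å. The other new bond, C8-O5, joins the aldehyde oxygen to the furan ring. The optimised structures have C8-O5 at 1.89 Å at the transition state of the 2-chlorophenyl member and C8-O5 at 1.92 Å at the transition state of the 3-cyanophenyl member.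

The bond orders are of Wiberg's kind, in the IAO basis, at B3LYP-D3(BJ)/def2-SVP. How far have the two forming bonds come, and how evenly do they change? The two members are about the same in the mean share of their change in bond order that the two forming bonds have made and the synchronicity, all at the transition state. On the path from the reactants to the product, the transition state is central in both members.

Where does each step end? The reaction energy in electronic energy between the separate, relaxed molecules of the two sides at ωB97M-V/def2-TZVP//B3LYP-D3(BJ)/def2-SVP in the gas phase for the 2-chlorophenyl member, 1.0 kcal/mol, is higher than that for the 3-cyanophenyl member, -0.1 kcal/mol. How far does the effect on the barrier hang on the level of theory? The barrier in electronic energy above the separated molecules at B3LYP-D3(BJ)/def2-SVP in the gas phase for the 3-cyanophenyl member, 20.8 kcal/mol, is lower than that for the 2-chlorophenyl member, 22.6 kcal/mol.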